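How high is the barrier of the step `FC[C:4]#[CH:2].C[S:7][OH:6]>>C[S@:7](/[CH:2]=[CH:4]/CF)=[O:6]`, and what do I allow for on a next step like it?

The bonds to make are C4-H6 and C2-S7, and the bond to break is O6-H6. The step drawn here, read from left to right, is a syn addition of a sulfenic acid to an alkyne over five centres, giving the vinyl sulfoxide. The alkyne `[CH:2]#[C:4]CF` ends at C2, which bears one hydrogen, while C4 bears the fluoromethyl group. The sulfenic acid `C[S:7][OH:6]` has a methyl group on S7, and S7 is joined to O6, which carries H6. C4-C2 drops to a double bond, and S7-O6 rises to a double bond. In the vinyl sulfoxide `C[S@@:7](=[O:6])/[CH:2]=[CH:4]/CF`, C2 bears S7 beside its own hydrogen, C4 bears the former H6 beside the fluoromethyl group, and S7 bears the methyl group, C2 and O6, now a sulfoxide oxygen.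

On geometries from B3LYP-D3(BJ)/def2-SVP throughout: electronic energies in the gas phase, with barriers from the separated molecules. The barrier of this step: 5.8 kcal/mol at B3LYP-D3(BJ)/def2-SVP; 11.0 kcal/mol at ωB97M-V/def2-TZVP; the move, +5.2 kcal/mol. The 338 steps of its class computed alike show +6.1 kcal/mol in the median for that change, eight of ten between +5.4 kcal/mol and +6.8 kcal/mol: this step lies under the lower end of that span. Take what B3LYP-D3(BJ)/def2-SVP gives for the barrier of a next step computed alike, add the class's median, and the result estimates the ωB97M-V/def2-TZVP barrier within an allowance of 0.7 kcal/mol: eight of ten or more of the counted steps lay inside. The bare distance between this step's two barriers is 5.2 kcal/mol; the median puts the sum at 11.9 kcal/mol, a distance of 0.9 kcal/mol: outside the allowance. This step is itself among the 338 steps counted.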